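How does this ring close, which of its new bonds forms first, and how high is the climb on the way?

That is a good question to take slowly, and we start from the drawing. Here is the step: `COC(=O)[N-:6][N+:2](C)=[CH2:4].C/[CH:9]=[CH:1]\C=O>>COC(=O)[N:6]1[N:2](C)[CH2:4][C@H:9](C)[C@@H:1]1C=O`. The step drawn here, read from left to right, is a 1,3-dipolar cycloaddition of an azomethine imine to an alkene.

Look at the left-hand molecule. N6 carries the negative charge and the methoxycarbonyl group. N2, right next to it, carries the positive charge and a methyl group, and it is joined by a double bond to the methylene carbon C4. Now look at the alkene `C/[CH:9]=[CH:1]\C=O`. C9 bears a methyl group, C1 bears the formyl group, and these two carbons share the double bond.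

Now compare both sides of the arrow. Two bonds form, C4-C9 and N6-C1. C4-N2 drops to a single bond, and C9-C1 drops to a single bond. The product holds a five-membered ring of N6, N2, C4, C9 and C1, and the formal charges on N6 and N2 are gone. The methyl, formyl and methoxycarbonyl groups stay on the atoms that brought them. The transition state we follow has the exo shape, with formyl as the reference group, and it is s-cis.

We need two conventions for the walk along the path. What follows is electronic energy at B3LYP-D3(BJ)/def2-SVP in the gas phase, with each barrier counted from the complex of the two partners, wherever nothing else is named. By bond order is meant the Wiberg bond order in the IAO basis.

We begin with the atom pairs C4-C9 and N6-C1: the point at 1% of the stretch of the path in which the bonds change has an electronic energy at B3LYP-D3(BJ)/def2-SVP in the gas phase of 4.6 kcal/mol above the complex of the two partners, with 2.78 Å for C4-C9 (bond order 0.07), 2.66 Å for N6-C1 (0.05).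

Where does the transition state lie? The transition state lies at 37% of the stretch of the path in which the bonds change. How high does it stand? The calculation gives a barrier of 9.7 kcal/mol above the complex of the two partners, in electronic energy at B3LYP-D3(BJ)/def2-SVP in the gas phase. Beside that stands a barrier of 13.6 kcal/mol above the complex of the two partners, in electronic energy at ωB97M-V/def2-TZVP//B3LYP-D3(BJ)/def2-SVP in the gas phase. How much of their change have the two forming bonds made there? The two forming bonds have made 31% of their change in bond order at the transition state, on average: by that measure (under 40% early, over 60% late) it is early; where it lies on the way, in per cent of the stretch, is another measure. And which of C4-C9 and N6-C1 has come further at that point? At the transition state, N6-C1 is less advanced than C4-C9.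

You asked about the order, so let us put it plainly: do the two bonds change together or one after the other? Along the path C4-C9 changes before N6-C1. For each bond on its own, C4-C9 has made half of its change by 42% of the stretch of the path in which the bonds change, and N6-C1 has made half of its change by 66% of that stretch. The path runs in one stage.

Now look again at C4-C9 and N6-C1, past the transition state: the point at 52% of the stretch of the path in which the bonds change has an electronic energy at B3LYP-D3(BJ)/def2-SVP in the gas phase of 5.9 kcal/mol above the complex of the two partners, with 1.84 Å for C4-C9 (bond order 0.69), 2.30 Å for N6-C1 (0.35).

From the point at 52% of that stretch the energy has 39.7 kcal/mol yet to fall to the minimum at the product end of the path. For the step as drawn, the calculation has a reaction energy that comes to -33.8 kcal/mol between the minima at the two ends of the path, in electronic energy at B3LYP-D3(BJ)/def2-SVP in the gas phase.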